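Look at what the drawing puts on the reacting carbons: `CC(C)[C:5](/[CH:4]=[CH:2]\[CH:3]=[CH:1]\C)=[C:7]=O>>CC(C)[C:5]1=[CH:4][CH:2]=[CH:3][C@@H:1](C)[C:7]1=O`. You find an isopropyl group on C5, a methyl group and one hydrogen on C1, and nothing on C7 but its oxygen. As drawn, from left to right, this step is a six-electron ring closure of a dienylketene to a cyclohexa-2,4-dienone.

What exactly is the reactant? It is an open chain of six carbons, running C1, C3, C2, C4, C5, C7, with the methyl group on C1 at one end and the oxygen on C7 at the other. C7 is the central carbon of the ketene, double-bonded to C5 on one side and to oxygen on the other. The single bond C5-C4 links the ketene to the diene. The diene consists of the double bonds C4-C2 and C3-C1, joined by the single bond C2-C3. How are those double bonds drawn? C4-C2 is cis, with C5 and C3 on the same side of it. C3-C1 is trans, with C2 and the methyl group on opposite sides of it. C4, C2 and C3 each carry one hydrogen.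

Which bond is new? C7-C1 forms and joins the two ends of the chain, so a six-membered carbon ring closes. How many bonds break? None. The rest is a change of order around the ring: C5-C4 rises to a double bond, C2-C3 rises to a double bond, and C7-C5, C4-C2 and C3-C1 each drop to a single bond. What is new in the product? C7 is a ring carbonyl carbon, and C1 is a stereocentre bearing hydrogen, the methyl group, C3 and C7, drawn with one configuration.

On geometries from B3LYP-D3(BJ)/def2-SVP throughout: electronic energies in the gas phase, with barriers from the reactant at its lowest located minimum. Between B3LYP-D3(BJ)/def2-SVP and B3LYP-D3(BJ)/def2-TZVP this step's barrier moves by +1.5 kcal/mol: from 9.1 kcal/mol to 10.6 kcal/mol. Eight of ten of the 83 steps of its class computed alike show a move between +0.9 kcal/mol and +1.8 kcal/mol, with a median of +1.3 kcal/mol: this step lies inside that span. What to allow for on a next step of this class computed alike: 0.5 kcal/mol around the barrier at B3LYP-D3(BJ)/def2-SVP with the class's median added, as in eight of ten or more of these steps. On this step itself 9.1 kcal/mol with the median added gives 10.4 kcal/mol, 0.2 kcal/mol from the 10.6 kcal/mol at B3LYP-D3(BJ)/def2-TZVP: within that allowance; taken as it is, the barrier at B3LYP-D3(BJ)/def2-SVP misses that at B3LYP-D3(BJ)/def2-TZVP by 1.5 kcal/mol; this step is itself among the 83 steps counted.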